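The reaction as drawn, for later: `CC(=O)[C@@H]1[C@H](C(F)(F)F)[C@H:9]2[CH:5]=[CH:6][C@@H:1]1[C:8](=O)[O:7]2>>O=[C:8]=[O:7].CC(=O)[C@@H]1[C@H](C(F)(F)F)[CH:9]=[CH:5][CH:6]=[CH:1]1`. Start with the groups around the reacting atoms. The ring carbon next to C1 carries an acetyl group, the ring carbon next to C9 carries a trifluoromethyl group, and those two substituted carbons are bonded to each other. C1 and C9 each carry one hydrogen. The all-carbon ring of the reactant has six atoms. Going round it from C1, past the acetyl carbon and the trifluoromethyl carbon, you reach C9, then C5 and C6, which are double-bonded to each other, and then C1 again. One more link joins C1 to C9: C1 is bonded to the carbonyl carbon C8, C8 to the ring oxygen O7, and O7 to C9.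

Two bonds break here: C1-C8 breaks and C9-O7 breaks. That releases C8, O7 and the carbonyl oxygen as carbon dioxide, in which O7-C8 rises to a double bond. In the ring left behind, C1-C6 rises to a double bond and C5-C9 rises to a double bond, while C6-C5 drops to a single bond. The new feature is a diene within the six-membered carbon ring, with C1 and C9 as its end carbons, each now bearing one hydrogen and two ring neighbours.

This reaction's class has a card (the numbers of one class's reactions, counted together), which rests on 34 reactions of our own computing; each is, as drawn, a retro-Diels-Alder loss of carbon dioxide from the bicyclic adduct of a 2-pyrone and an alkene; these reactions all start from the adduct of 2-pyrone and a 1,2-disubstituted alkene. The setting: electronic energy, ωB97M-V/def2-TZVP//B3LYP-D3(BJ)/def2-SVP, the gas phase; a barrier is measured from the minimum at the reactant end of the path. 39.5 kcal/mol is the card's median barrier, and 38.1 kcal/mol to 40.4 kcal/mol holds eight of ten of its barriers. The card checks itself: one member is left out and estimated by the median of the rest, and so each in turn; the mean miss is 0.8 kcal/mol, and for 94% of the members the estimate comes within two kcal/mol. Made without this reaction, the estimate is 39.4 kcal/mol. Computed for this reaction itself, the barrier is 42.3 kcal/mol. This barrier lies over the upper end of the span in which eight of ten of the card's barriers lie. The estimate came out 2.9 kcal/mol too low, a miss larger than the card's mean error of 0.8 kcal/mol. At the saddle point, C1-C8 measures 1.77 Å to 1.81 Å in eight of ten of the card's reactions, 1.78 Å by the card's estimate and 1.83 Å in the calculation; C9-O7 measures 2.15 Å to 2.21 Å in eight of ten of the card's reactions, 2.18 Å by the card's estimate and 2.14 Å in the calculation.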